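How high is the barrier of this step, `c1cc(C2CCC2)c[n:8]c1.C[C:7](=[O:5])[O:1][OH:6]>>c1cc(C2CCC2)c[n+:8]([O-:6])c1.C[C:7]([OH:5])=[O:1]`, and how far does that number differ from one level of theory to another?

Let us begin with the bonds. N8-O6 and H6-O5 form, while O6-H6 and O6-O1 break. Now read the two sides of the drawing slowly. In the peracid, the chain runs from C7 through O1 and O6 to H6, and O5 is doubly bonded to C7. On the product side, O6 is bonded to N8, with a formal plus charge on N8 and a formal minus charge on O6. The former H6 now sits on O5, which leaves a carboxylic acid. C7-O5 drops to a single bond, and O1-C7 rises to a double bond. The six-membered ring containing N8 and the four-membered ring attached to it appear on both sides as drawn.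

The step drawn here, read from left to right, is an oxidation of a pyridine at nitrogen to its N-oxide by a peracid.

The saddle point and the minima on both sides were optimised at B3LYP-D3(BJ)/def2-SVP. Every other level here is a single point on those geometries. That leaves two open questions. How high is the barrier at each level? And what is the reaction energy at each level?

Unless something else is named, an energy here is an electronic energy at B3LYP-D3(BJ)/def2-SVP in the gas phase, and a barrier is counted from the separated molecules. For this step, the calculation finds a barrier of 11.5 kcal/mol at B3LYP-D3(BJ)/def2-SVP in the gas phase, in electronic energy, above the separated molecules. Next comes a barrier of 14.2 kcal/mol at B3LYP/6-31G(d)//B3LYP-D3(BJ)/def2-SVP in the gas phase, in electronic energy, above the separated molecules. The following single point brings a barrier of 16.8 kcal/mol at PBE0-D3(BJ)/def2-TZVP//B3LYP-D3(BJ)/def2-SVP in the gas phase, in electronic energy, above the separated molecules. The remaining one gives a barrier of 18.6 kcal/mol at ωB97X-D/6-311+G(d,p)//B3LYP-D3(BJ)/def2-SVP in the gas phase, in electronic energy, above the separated molecules.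

Now the two sides of the step, taken in the same sequence. The starting entry is a -26.1 kcal/mol reaction energy at B3LYP-D3(BJ)/def2-SVP in the gas phase, in electronic energy, between the separate, relaxed molecules of the two sides. Beside it stands a -22.6 kcal/mol reaction energy at B3LYP/6-31G(d)//B3LYP-D3(BJ)/def2-SVP in the gas phase, in electronic energy, between the separate, relaxed molecules of the two sides. The next entry is a -26.7 kcal/mol reaction energy at PBE0-D3(BJ)/def2-TZVP//B3LYP-D3(BJ)/def2-SVP in the gas phase, in electronic energy, between the separate, relaxed molecules of the two sides. The sequence closes with a -26.8 kcal/mol reaction energy at ωB97X-D/6-311+G(d,p)//B3LYP-D3(BJ)/def2-SVP in the gas phase, in electronic energy, between the separate, relaxed molecules of the two sides.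

What separates each single-point barrier from the barrier at the level of the geometries? Take them in the same sequence once again. In electronic energy in the gas phase, the change from B3LYP-D3(BJ)/def2-SVP to B3LYP/6-31G(d)//B3LYP-D3(BJ)/def2-SVP raises the barrier, counted from the separated molecules, by 2.7 kcal/mol. In electronic energy in the gas phase, the change from B3LYP-D3(BJ)/def2-SVP to PBE0-D3(BJ)/def2-TZVP//B3LYP-D3(BJ)/def2-SVP raises the barrier, counted from the separated molecules, by 5.3 kcal/mol. In electronic energy in the gas phase, the change from B3LYP-D3(BJ)/def2-SVP to ωB97X-D/6-311+G(d,p)//B3LYP-D3(BJ)/def2-SVP raises the barrier, counted from the separated molecules, by 7.1 kcal/mol.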